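Methyl groups and one methylsulfonyl group surround the reacting atoms in `C/[CH:5]=[N+:4](/C)[O-:1].CS(=O)(=O)/[N:8]=[CH:9]/C>>CS(=O)(=O)[N:8]1[C@@H:5](C)[N:4](C)[O:1][C@@H:9]1C`. As drawn, from left to right, this step is a 1,3-dipolar cycloaddition of a nitrone to an imine. The nitrone `C/[CH:5]=[N+:4](/C)[O-:1]` has N4 bearing a methyl group and the formal positive charge, and O1, bonded to N4, bears the formal negative charge. N4 is double-bonded to C5, a carbon with one hydrogen and one methyl group. In the imine `CS(=O)(=O)/[N:8]=[CH:9]/C`, N8 bears the methylsulfonyl group and is double-bonded to C9, which carries one hydrogen and one methyl group. C5-N8 forms between the nitrone carbon and the imine nitrogen, and O1-C9 forms between the nitrone oxygen and the imine carbon. C5-N4 drops to a single bond, as does N8-C9. The product `CS(=O)(=O)[N:8]1[C@@H:5](C)[N:4](C)[O:1][C@@H:9]1C` is a neutral five-membered ring running N8, C5, N4, O1, C9. C5 and C9 are drawn as stereocentres. The barriers told here are electronic energies, all at B3LYP-D3(BJ)/def2-SVP; a barrier is counted from the separated molecules; the structures are the gas-phase ones throughout, and a solvent model is laid on them in single-point calculations. This step's barrier is 4.3 kcal/mol in a conductor-like polarizable continuum model of acetonitrile and 3.7 kcal/mol in the SMD (solvation model based on density) continuum model of acetonitrile, and the shift is -0.6 kcal/mol. Looking at all 65 counted steps of this class, the shifts centre on a median of -1.1 kcal/mol, with eight of ten inside -1.7 kcal/mol to -0.6 kcal/mol; this step, itself counted, lies at the upper edge of that span. Should a further step of the class come up, the class's rule gives that step's barrier in the SMD model of acetonitrile as the one in the conductor-like model of acetonitrile less 1.1 kcal/mol; the margin on that is 0.6 kcal/mol, the span's greatest distance from the median; the margin speaks of the shift alone and leaves open whether either model is right; at 0.6 kcal/mol the margin is over half of the median's 1.1 kcal/mol: the rule says which way the barrier shifts rather than how far. Taking this step as the case, 4.3 kcal/mol less 1.1 kcal/mol is 3.2 kcal/mol, beside 3.7 kcal/mol computed in the SMD model of acetonitrile, a distance of 0.5 kcal/mol, inside the margin; had nothing been taken off, 0.6 kcal/mol would lie between the two.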